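`C/[N+:4]([O-:9])=[CH:7]/C1CC1.FC(F)(F)[C:3]#[CH:2]`

At the saddle point the reacting atoms O9, N4, C7, C3 and C2 form a ring of five atoms. Three of them come from the first reactant, `C/[N+:4]([O-:9])=[CH:7]/C1CC1`, in which N4 carries a formal positive charge and a methyl group, O9 carries the formal negative charge, and C7 is doubly bonded to N4 and holds a cyclopropyl group. The other two come from the alkyne `FC(F)(F)[C:3]#[CH:2]`, where C3 bears the trifluoromethyl group and C2 bears a hydrogen. In the step C7-C3 forms and O9-C2 forms. C7-N4 drops to a single bond, and the triple bond C3-C2 is drawn as a double bond in the product. The result is `C[N:4]1[O:9][CH:2]=[C:3](C(F)(F)F)[C@H:7]1C1CC1`, a ring in which the formal charges of N4 and O9 are gone and C7 has become a stereocentre.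

The saddle point and the minima on both sides were optimised at B3LYP-D3(BJ)/def2-SVP; each of the other levels is a single point on those structures. How high is the barrier at the level of the geometries, and what do the other four levels make of it? What is the reaction energy at each? For the energies that come next, the level is B3LYP-D3(BJ)/def2-SVP in the gas phase and the energies are given in electronic energy, unless something else is named; a barrier is counted from the separated molecules.

The optimisation level itself yields a barrier in electronic energy above the separated molecules at B3LYP-D3(BJ)/def2-SVP in the gas phase that comes to 1.3 kcal/mol. A single-point evaluation gives a barrier in electronic energy above the separated molecules at B3LYP/6-31G(d)//B3LYP-D3(BJ)/def2-SVP in the gas phase that comes to 8.8 kcal/mol. Next in the series stands a barrier in electronic energy above the separated molecules at PBE0-D3(BJ)/def2-SVP//B3LYP-D3(BJ)/def2-SVP in the gas phase that comes to 0.2 kcal/mol. With the second basis set the calculation finds a barrier in electronic energy above the separated molecules at PBE0-D3(BJ)/def2-TZVP//B3LYP-D3(BJ)/def2-SVP in the gas phase that comes to 5.6 kcal/mol. The remaining level returns a barrier in electronic energy above the separated molecules at M06-2X/def2-TZVP//B3LYP-D3(BJ)/def2-SVP in the gas phase that comes to 7.6 kcal/mol.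

The reaction energies are taken in the same order. The geometries' own level has a reaction energy of -58.4 kcal/mol in electronic energy between the separate, relaxed molecules of the two sides at B3LYP-D3(BJ)/def2-SVP in the gas phase. Then comes a reaction energy of -51.7 kcal/mol in electronic energy between the separate, relaxed molecules of the two sides at B3LYP/6-31G(d)//B3LYP-D3(BJ)/def2-SVP in the gas phase. The third entry is a reaction energy of -65.5 kcal/mol in electronic energy between the separate, relaxed molecules of the two sides at PBE0-D3(BJ)/def2-SVP//B3LYP-D3(BJ)/def2-SVP in the gas phase. It is accompanied by a reaction energy of -57.7 kcal/mol in electronic energy between the separate, relaxed molecules of the two sides at PBE0-D3(BJ)/def2-TZVP//B3LYP-D3(BJ)/def2-SVP in the gas phase. The series closes with a reaction energy of -54.9 kcal/mol in electronic energy between the separate, relaxed molecules of the two sides at M06-2X/def2-TZVP//B3LYP-D3(BJ)/def2-SVP in the gas phase.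

There remain the shifts of the barrier against the level of the geometries. Going from B3LYP-D3(BJ)/def2-SVP to B3LYP/6-31G(d)//B3LYP-D3(BJ)/def2-SVP, in electronic energy in the gas phase, raises the barrier, counted from the separated molecules, by 7.5 kcal/mol. Going from B3LYP-D3(BJ)/def2-SVP to PBE0-D3(BJ)/def2-SVP//B3LYP-D3(BJ)/def2-SVP, in electronic energy in the gas phase, lowers the barrier, counted from the separated molecules, by 1.1 kcal/mol. Going from B3LYP-D3(BJ)/def2-SVP to PBE0-D3(BJ)/def2-TZVP//B3LYP-D3(BJ)/def2-SVP, in electronic energy in the gas phase, raises the barrier, counted from the separated molecules, by 4.3 kcal/mol. Going from B3LYP-D3(BJ)/def2-SVP to M06-2X/def2-TZVP//B3LYP-D3(BJ)/def2-SVP, in electronic energy in the gas phase, raises the barrier, counted from the separated molecules, by 6.3 kcal/mol.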